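`C[C:1](=[CH2:4])/[C:3](O)=[N:5]/N`

Both members carry the same four reacting atoms in a row: the methylene end C4, the methyl-bearing carbon C1, the imine carbon C3, and the imine nitrogen N5, which holds an amino group. The hydroxy member is `C[C:1](=[CH2:4])/[C:3](O)=[N:5]/N` and the methyl member is `C[C:1](=[CH2:4])/[C:3](C)=[N:5]/N`. The group that varies sits directly on C3.

What must happen to this chain? C4-N5 forms, and a ring closes. The hydroxy member ends as `C[C:1]1=[C:3](O)[N:5](N)[CH2:4]1`, the methyl member as `C[C:1]1=[C:3](C)[N:5](N)[CH2:4]1`. C3 takes no part in the new bond itself, but it is joined to N5 and to C1.

What would one say from the structures alone? The forecaster reasoned that a hydroxy group on C3 pushes lone-pair density toward N5 and should make the closure easier. It reasoned that the same group would stabilise the ring product, and that part of this help would already be felt on the way up. The forecaster argued that two methyl groups side by side on C1 and C3 would get in each other's way as the ring closes, whereas a hydroxy group should avoid this. The forecaster concluded that the hydroxy member would have the lower barrier, with a clear gap.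

For all energies that come now, the level is ωB97M-V/def2-TZVP//B3LYP-D3(BJ)/def2-SVP in the gas phase and the energies are given in electronic energy, unless something else is named; a barrier is counted from the minimum at the reactant end of the path. On the order of the two barriers, the blind forecast that the hydroxy member would have the lower barrier does not hold: the barrier in electronic energy above the minimum at the reactant end of the path at ωB97M-V/def2-TZVP//B3LYP-D3(BJ)/def2-SVP in the gas phase for the methyl member, 41.6 kcal/mol, is lower than that for the hydroxy member, 47.3 kcal/mol.

How wide is the separation? In the calculation, the barrier in electronic energy above the minimum at the reactant end of the path at ωB97M-V/def2-TZVP//B3LYP-D3(BJ)/def2-SVP in the gas phase of the hydroxy member lies 5.7 kcal/mol above that of the methyl member. The blind forecast of 3.0 kcal/mol for the gap by which the hydroxy member would lie below the other, both barriers taken in electronic energy above the minimum at the reactant end of the path at ωB97M-V/def2-TZVP//B3LYP-D3(BJ)/def2-SVP in the gas phase, came out 8.7 kcal/mol too large.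

What do the two saddle points look like? The reacting atoms form a ring of four atoms in each. For what comes next, bond orders are Wiberg bond orders in the IAO basis, at B3LYP-D3(BJ)/def2-SVP. On the new bond, the two members are about the same in the C4-N5 distance and the share of its change in bond order that C4-N5 has made, all at the transition state. As for the place along the path, the transition state is central in both members.

Where does the step end? At the product side, the reaction energy in electronic energy between the minima at the two ends of the path at ωB97M-V/def2-TZVP//B3LYP-D3(BJ)/def2-SVP in the gas phase for the methyl member, 17.2 kcal/mol, is lower than that for the hydroxy member, 24.2 kcal/mol. At this level, and counted from the open chain, the guess that the hydroxy group would stabilise the ring product does not hold.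

One check remains, at the level of the geometries themselves. The hydroxy member has a 45.4 kcal/mol barrier in electronic energy above the minimum at the reactant end of the path at B3LYP-D3(BJ)/def2-SVP in the gas phase for the hydroxy member. The methyl member has a 39.8 kcal/mol barrier in electronic energy above the minimum at the reactant end of the path at B3LYP-D3(BJ)/def2-SVP in the gas phase for the methyl member.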